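The question: for the step `C1CC1[S-:6].C[S:5][S:3]c1cccc(C(F)(F)F)c1>>FC(F)(F)c1cccc([S:3][S:6]C2CC2)c1.C[S-:5]`, which bonds change, what does the transition state look like, and how high is the barrier?

The sulfur S6 carries the formal negative charge and is attached to a cyclopropyl group. That ring has three carbon atoms. In the other molecule, S5 bears a methyl group and S3 bears a benzene ring, with a trifluoromethyl group meta to the sulfur on that ring. Partner A is `[S-:6]C1CC1`, which bears S6, and partner B is `C[S:5][S:3]c1cccc(C(F)(F)F)c1`, which bears S3 and S5. Comparing the two sides of the drawn reaction, S6-S3 is the new bond and S3-S5 breaks, and the formal negative charge ends up on S5. S3 exchanges one sulfur neighbour for another and keeps its benzene ring. The step drawn here, read from left to right, is a thiol-disulfide exchange, in which a thiolate attacks one sulfur of a disulfide and the other sulfur leaves as a thiolate. This calculation treats one thiolate anion and one disulfide in a continuum model of the solvent, with no explicit solvent molecule and with no thiol or added base.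

What shape do the three sulfur atoms take at the saddle point? The optimised structure has an angle S6-S3-S5 of 179° at the transition state. How long are the two reacting bonds there? The same structure has lengths of 2.48 Å for S6-S3 and 2.54 Å for S3-S5 at the transition state. For comparison with the two ends of the path, the calculation places S3-S5 at 2.15 Å at the reactant end of the path and S6-S3 at 2.17 Å at the product end of the path.

How far has each bond come? By bond order is meant the Wiberg bond order in the IAO basis, by charge the IAO charge, at B3LYP-D3(BJ)/ma-def2-SVP (with p functions on hydrogen). On that count the saddle point has a bond order of 0.50 for S6-S3 at the transition state and a bond order of 0.44 for S3-S5. S6-S3 has covered 53% of the way to its product bond order, and S3-S5 has covered 56% of the way to its product bond order. Which of the two bonds has come further? S3-S5 and S6-S3 are about equally far along at the transition state. Where does the saddle point lie between reactant and product? The transition state is central, and on average the two forming and breaking bonds stand at 54% of their change in bond order at the transition state.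

Which partner gives electrons? The gap from the HOMO of partner B to the LUMO of partner A at B3LYP-D3(BJ)/ma-def2-SVP (with p functions on hydrogen), 7.2 eV, is larger than the gap from the HOMO of partner A to the LUMO of partner B at B3LYP-D3(BJ)/ma-def2-SVP (with p functions on hydrogen), 3.0 eV. Partner A has given up 0.58 e of charge at the transition state, and partner B has taken up 0.58 e of charge at the transition state. The attacking sulfur shows a charge of -0.77 e on S6 at the reactant end of the path beside a charge of -0.36 e on S6 at the transition state. The departing sulfur shows a charge of -0.07 e on S5 at the reactant end of the path beside a charge of -0.44 e on S5 at the transition state.

How high is the climb to this saddle point? The setting, unless another is named: electronic energy with zero-point energy, ωB97M-V/def2-TZVP//B3LYP-D3(BJ)/ma-def2-SVP (with p functions on hydrogen), a conductor-like polarizable continuum model of water, with a barrier measured from the separated molecules; the geometries were optimised in that medium too. The calculation gives a barrier that comes to 5.9 kcal/mol above the separated molecules, in electronic energy with zero-point energy at ωB97M-V/def2-TZVP//B3LYP-D3(BJ)/ma-def2-SVP (with p functions on hydrogen) in a conductor-like polarizable continuum model of water. What does the continuum medium do to the barrier? Going from the gas phase to a conductor-like polarizable continuum model of water at B3LYP-D3(BJ)/ma-def2-SVP (with p functions on hydrogen), both on the geometries optimised in a conductor-like polarizable continuum model of water, in electronic energy, raises the barrier, counted from the separated molecules, by 21.7 kcal/mol. Where does the step end? It closes with a reaction energy of 1.2 kcal/mol between the separate, relaxed molecules of the two sides, in electronic energy with zero-point energy at ωB97M-V/def2-TZVP//B3LYP-D3(BJ)/ma-def2-SVP (with p functions on hydrogen) in a conductor-like polarizable continuum model of water.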